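Notes to self, one saddle point at several levels. The drawing comes first: `CO[c:8]1[cH:2][cH:5]o[cH:9]1.COC(=O)OC[CH:4]=[O:7]>>COC(=O)OC[C@@H:4]1[C@@H:9]2O[C@@H:5]([CH:2]=[C:8]2OC)[O:7]1`. The furan ring has five atoms, and its methoxy group sits on C8, right beside C9. C9 and C5 are the two ring carbons bonded to the ring oxygen, and C2 stands between C5 and C8 with a hydrogen on it. On the aldehyde, C4 carries O7 through a double bond, one hydrogen, and a methylene whose oxygen leads on to the carbonate group.

Reading across to the product, two bonds form, C9-C4 and C5-O7. C4-O7 drops to a single bond. In the old ring, C9-C8 and C2-C5 drop to single bonds, and C8-C2 rises to a double bond. The step drawn here, read from left to right, is a hetero-Diels-Alder reaction of a diene with a heterodienophile. At the saddle point the reacting atoms form a ring of six atoms, and the shape is exo.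

That saddle point and the minima on both sides were optimised at B3LYP-D3(BJ)/def2-SVP in the gas phase; every other level here is a single point on those geometries. What does each of those levels do to the barrier? How high does the barrier stand at each one? And which sign does the energy between the two sides carry at each?

Unless something else is named, barriers are counted from the separated molecules and given in electronic energy, in the gas phase, at B3LYP-D3(BJ)/def2-SVP.

Shifts first, one functional at a time and one basis set at a time. Start with the name that has the dispersion term left off, where going from B3LYP-D3(BJ)/def2-SVP to B3LYP/def2-SVP//B3LYP-D3(BJ)/def2-SVP, in electronic energy in the gas phase, raises the barrier, counted from the separated molecules, by 6.4 kcal/mol. Next the basis set changes, and going from B3LYP-D3(BJ)/def2-SVP to B3LYP-D3(BJ)/def2-TZVP//B3LYP-D3(BJ)/def2-SVP, in electronic energy in the gas phase, raises the barrier, counted from the separated molecules, by 2.9 kcal/mol. Then comes a different functional and basis set at once, where going from B3LYP-D3(BJ)/def2-SVP to M06-2X/6-311+G(d,p)//B3LYP-D3(BJ)/def2-SVP, in electronic energy in the gas phase, raises the barrier, counted from the separated molecules, by 1.7 kcal/mol. The last pair shares a third functional across two basis sets. With the basis set of the geometry's own level, going from B3LYP-D3(BJ)/def2-SVP to PBE0-D3(BJ)/def2-SVP//B3LYP-D3(BJ)/def2-SVP, in electronic energy in the gas phase, lowers the barrier, counted from the separated molecules, by 3.6 kcal/mol. With the second basis set, going from B3LYP-D3(BJ)/def2-SVP to PBE0-D3(BJ)/def2-TZVP//B3LYP-D3(BJ)/def2-SVP, in electronic energy in the gas phase, lowers the barrier, counted from the separated molecules, by 1.6 kcal/mol.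

Now the barriers themselves, in that same order of levels. In the calculation, the barrier in electronic energy above the separated molecules in the gas phase, always with the saddle point and the minima on both sides as optimised at B3LYP-D3(BJ)/def2-SVP, comes to 14.5 kcal/mol at B3LYP-D3(BJ)/def2-SVP, 20.9 kcal/mol at B3LYP/def2-SVP, 17.4 kcal/mol at B3LYP-D3(BJ)/def2-TZVP, 16.2 kcal/mol at M06-2X/6-311+G(d,p), 10.9 kcal/mol at PBE0-D3(BJ)/def2-SVP and 12.9 kcal/mol at PBE0-D3(BJ)/def2-TZVP.

Last, the balance between the two sides of the step. In the calculation it opens with a -2.8 kcal/mol reaction energy at B3LYP-D3(BJ)/def2-SVP in the gas phase, in electronic energy, between the separate, relaxed molecules of the two sides, beside a 3.2 kcal/mol reaction energy at B3LYP/def2-SVP//B3LYP-D3(BJ)/def2-SVP in the gas phase, in electronic energy, between the separate, relaxed molecules of the two sides. Then comes a 1.2 kcal/mol reaction energy at B3LYP-D3(BJ)/def2-TZVP//B3LYP-D3(BJ)/def2-SVP in the gas phase, in electronic energy, between the separate, relaxed molecules of the two sides. Next stands a -7.1 kcal/mol reaction energy at M06-2X/6-311+G(d,p)//B3LYP-D3(BJ)/def2-SVP in the gas phase, in electronic energy, between the separate, relaxed molecules of the two sides. The closing pair is a -10.8 kcal/mol reaction energy at PBE0-D3(BJ)/def2-SVP//B3LYP-D3(BJ)/def2-SVP in the gas phase, in electronic energy, between the separate, relaxed molecules of the two sides and a -8.3 kcal/mol reaction energy at PBE0-D3(BJ)/def2-TZVP//B3LYP-D3(BJ)/def2-SVP in the gas phase, in electronic energy, between the separate, relaxed molecules of the two sides.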